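`Cl[C:3]([CH2:4][O:5][CH:6]=[CH2:1])=[CH2:8]`

Six atoms carry all the change in this step, and at the saddle point they close into a ring: C1, C6, O5, C4, C3 and C8. The starting material `Cl[C:3]([CH2:4][O:5][CH:6]=[CH2:1])=[CH2:8]` is an open chain. A vinyl group, C1 and C6, hangs on O5. On the other side of O5 comes the methylene C4, then C3, which bears the chlorine and a double bond to the terminal methylene C8. The product `Cl[C:3](=[CH2:4])[CH2:8][CH2:1][CH:6]=[O:5]` is an aldehyde with a chlorinated alkene at the other end of the chain.

Reading one structure against the other gives the bond changes. C1-C8 forms, joining the two ends of the chain. O5-C4 breaks. C6-O5 rises to a double bond and becomes the aldehyde carbonyl, and C4-C3 rises to a double bond as well. C1-C6 drops to a single bond, and C3-C8 drops to a single bond. The chlorine stays on C3 throughout. In the calculation the ring of the six reacting atoms at the transition state has a chair shape.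

How high is the hill between the two structures, and how much does the answer depend on the level at which it is asked? A word on conventions comes before any number: energies are given in electronic energy at B3LYP-D3(BJ)/def2-SVP in the gas phase, unless something else is named, and a barrier is counted from the reactant at its lowest located minimum. The saddle point and both minima were optimised at that level, and every other level is a single point on those structures.

At the geometry's own level the step has a barrier in electronic energy above the reactant at its lowest located minimum at B3LYP-D3(BJ)/def2-SVP in the gas phase that comes to 28.9 kcal/mol. Across the step as a whole, the same level yields a reaction energy of -18.7 kcal/mol in electronic energy between the separate, relaxed molecules of the two sides at B3LYP-D3(BJ)/def2-SVP in the gas phase.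

What does each of the other levels make of the same saddle point? Keeping the name and taking the other basis set, the calculation finds a barrier in electronic energy above the reactant at its lowest located minimum at B3LYP-D3(BJ)/def2-TZVP//B3LYP-D3(BJ)/def2-SVP in the gas phase that comes to 27.5 kcal/mol. Against the starting level, in electronic energy in the gas phase, the change from B3LYP-D3(BJ)/def2-SVP to B3LYP-D3(BJ)/def2-TZVP//B3LYP-D3(BJ)/def2-SVP lowers the barrier, counted from the reactant at its lowest located minimum, by 1.4 kcal/mol.

Next comes the pair of levels that begin with another name. The first of them has a barrier in electronic energy above the reactant at its lowest located minimum at PBE0-D3(BJ)/def2-SVP//B3LYP-D3(BJ)/def2-SVP in the gas phase that comes to 31.2 kcal/mol. For that step, in electronic energy in the gas phase, the change from B3LYP-D3(BJ)/def2-SVP to PBE0-D3(BJ)/def2-SVP//B3LYP-D3(BJ)/def2-SVP raises the barrier, counted from the reactant at its lowest located minimum, by 2.3 kcal/mol. For its partner, in electronic energy in the gas phase, the change from B3LYP-D3(BJ)/def2-SVP to PBE0-D3(BJ)/def2-TZVP//B3LYP-D3(BJ)/def2-SVP moves the barrier, counted from the reactant at its lowest located minimum, by 0.8 kcal/mol, which counts as about the same.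

Two levels remain. One of them returns a barrier in electronic energy above the reactant at its lowest located minimum at M06-2X/def2-TZVP//B3LYP-D3(BJ)/def2-SVP in the gas phase that comes to 34.1 kcal/mol. Here in electronic energy in the gas phase, the change from B3LYP-D3(BJ)/def2-SVP to M06-2X/def2-TZVP//B3LYP-D3(BJ)/def2-SVP raises the barrier, counted from the reactant at its lowest located minimum, by 5.2 kcal/mol. As for the remaining one, in electronic energy in the gas phase, the change from B3LYP-D3(BJ)/def2-SVP to ωB97X-D/def2-SVP//B3LYP-D3(BJ)/def2-SVP raises the barrier, counted from the reactant at its lowest located minimum, by 6.2 kcal/mol.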